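We start with the bonds in `O=[N+]([O-])c1ccc(C[C:7]#[CH:3])cc1.C[BH:2]C>>C[B:2](C)[C:7](Cc1ccc([N+](=O)[O-])cc1)=[CH2:3]`: C7-B2 forms, C3-H2 forms, and B2-H2 breaks. C7-C3 is drawn triple on the left and double on the right. As drawn, from left to right, this step is a hydroboration of an alkyne by a free monomeric borane, boron and hydrogen adding to one side over four centres. Partner A is `[CH:3]#[C:7]Cc1ccc([N+](=O)[O-])cc1`, which bears C3 and C7, and partner B is `C[BH:2]C`, which bears B2 and H2.

Let us read the board. C7 carries the methylene group that links it to the ring, C3 carries one hydrogen, and boron carries two methyl groups besides the former H2. On the ring, the nitro group stands para to that methylene. Now the open questions. Does boron reach C7 before H2 reaches C3? Where between reactants and product does the saddle point lie? Which partner gives up electrons, and what does it cost to bend each one into shape? How high is the climb, and where does the step end?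

We go to the saddle point. The optimised structure has C7-B2 at 1.80 Å and C3-H2 at 1.86 Å and B2-H2 at 1.25 Å at the transition state. The breaking bond starts from B2-H2 measuring 1.21 Å at the reactant end of the path. The new bonds finish with C7-B2 measuring 1.58 Å at the product end of the path and C3-H2 measuring 1.09 Å.

To say how far each bond has come, we fix our terms: the bond orders are of Wiberg's kind, in the IAO basis and the charges are IAO charges, at B3LYP-D3(BJ)/def2-SVP. In those terms, C7-B2 stands at 49% of its change in bond order at the transition state, C3-H2 stands at 13% of its change in bond order, and B2-H2 stands at 21% of its change in bond order. Along the path C7-B2 changes before C3-H2. On average the three forming and breaking bonds stand at 27% of their change in bond order at the transition state, and the saddle point is early. The path runs in one stage.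

Which way does charge go? Partner A has given up 0.23 e of charge at the transition state, and partner B has taken up 0.23 e of charge at the transition state.

We turn to energies. The level is ωB97M-V/def2-TZVP//B3LYP-D3(BJ)/def2-SVP in the gas phase, the energies are given in enthalpy and a barrier is counted from the separated molecules, unless something else is named. What does the bending cost? The electronic distortion energy of partner A at B3LYP-D3(BJ)/def2-SVP in the gas phase, 6.7 kcal/mol, is smaller than that of partner B, 18.6 kcal/mol. Next comes an electronic interaction energy of -24.2 kcal/mol between the two distorted partners at the transition state at B3LYP-D3(BJ)/def2-SVP in the gas phase.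

For the height of the step, the calculation gives a 3.6 kcal/mol barrier in enthalpy above the separated molecules at ωB97M-V/def2-TZVP//B3LYP-D3(BJ)/def2-SVP in the gas phase. The step closes with a -46.5 kcal/mol reaction energy in enthalpy between the separate, relaxed molecules of the two sides at ωB97M-V/def2-TZVP//B3LYP-D3(BJ)/def2-SVP in the gas phase.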